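How high is the barrier of the step drawn below, and what margin goes with an estimate for a further reaction of the same class? Read off the drawn reaction `O=[C:5]=[CH:9]Br.COC[CH:2]=[O:6]>>COC[C@H:2]1[C@H:9](Br)[C:5](=O)[O:6]1`, bromine and one hydrogen sit on C9, the ketene oxygen sits on C5, and a methoxymethyl group and one hydrogen sit on C2, next to O6. The step drawn here, read from left to right, is a [2+2] cycloaddition of a ketene with a carbonyl compound to a beta-lactone.

The ketene is bromoketene. C5 is its central carbon, joined by one double bond to the ketene oxygen and by another to C9, and it carries no hydrogen. C9 is the terminal carbon and the one carbon of this molecule that holds a halogen. The carbonyl compound is methoxyacetaldehyde, an aldehyde with C2 as its carbonyl carbon and O6 as its carbonyl oxygen. A methylene group stands between C2 and the ether oxygen, and a methyl group sits on that ether oxygen. Each of the four labelled atoms belongs to a double bond in the reactants: C5 and C9 to the carbon-carbon double bond of the ketene, C2 and O6 to the carbonyl group of the aldehyde.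

Two bonds form between the molecules. C9-C2 joins the terminal ketene carbon to the carbonyl carbon, and C5-O6 joins the central ketene carbon to the carbonyl oxygen. C9-C5 drops to a single bond, and C2-O6 drops to a single bond. The carbon-bromine bond, the ketene carbon-oxygen double bond and the ether bonds stand as drawn on both sides.

The product holds a new four-membered ring with O6 as its one ring oxygen. In it, C5 bears the carbonyl oxygen, C9 bears bromine and hydrogen, and C2 bears the methoxymethyl group and hydrogen. C2 and C9 are both drawn as stereocentres, each with its configuration specified.

B3LYP-D3(BJ)/def2-SVP for energies, geometries and harmonic frequencies alike, ideal gases at 298.15 K and 1 atm each; in this class two molecules meet at the saddle point, and barriers count from the separated molecules. From electronic to Gibbs free energy a barrier adds three changes: zero-point energy, thermal enthalpy, and entropy times minus the temperature. The barrier goes from 13.4 kcal/mol in electronic energy to 27.2 kcal/mol in free energy: by +13.8 kcal/mol. The entropy term alone comes to +12.9 kcal/mol: at the saddle point two molecules move as one unit, and free motion has turned into vibration. Four in five of 380 counted reactions of the class show a correction from +13.6 kcal/mol to +15.1 kcal/mol, median +14.2 kcal/mol; here it lies inside that range. What to try on a further reaction of the class: add 14.2 kcal/mol, allow a margin of 0.9 kcal/mol; at least four cases in five stayed inside that. Here: 13.4 kcal/mol plus 14.2 kcal/mol makes 27.6 kcal/mol, against 27.2 kcal/mol computed: 0.4 kcal/mol apart, inside the margin.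

How often such an estimate holds was counted on some computed cases of the class; for further cases it may hold less often.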